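The bonds to be made and broken are read from the labels of `C[C:9]#[N+:5][N-:1][C:7](C1CCC1)=[CH2:2]>>C[C:9]1=[N:5][N:1]=[C:7](C2CCC2)[CH2:2]1`. As drawn, from left to right, this step is a 1,5-electrocyclisation of an N-vinyl nitrile imine. The left side is a single open-chain molecule, neutral overall, that carries two formal charges: plus on N5 and minus on N1. Its chain of reacting atoms begins at C9, which is triple-bonded to N5, and runs through N1 to C7, which is double-bonded to the terminal carbon C2. The right side is a neutral ring of five atoms, C9, N5, N1, C7 and C2, with no formal charge on any of them. C9-C2 is the one new bond, and it closes that ring. No bond is lost outright; three drawn bonds change their multiplicity instead. C9-N5 is triple on the left and double on the right, C7-C2 drops to a single bond, and N1-C7 rises to a double bond. Among the substituents, C9 carries a methyl group and C7 a cyclobutyl group, while C2 carries two hydrogens and is the ring's methylene carbon on the right. All energies are electronic energies in the gas phase; both levels are run on one set of geometries, from B3LYP-D3(BJ)/def2-SVP; reaction energies are differences between the reactant and the product, each at its lowest located minimum. This step's reaction energy reads -45.5 kcal/mol at M06-2X/def2-TZVP and -51.1 kcal/mol at ωB97M-V/def2-TZVP: the reaction energy shifts by -5.6 kcal/mol. For this class (133 counted steps), the shift has its median at -5.8 kcal/mol; -6.5 kcal/mol to -5.1 kcal/mol holds eight of ten; among those counted, this step lies inside that span. Given a further step of the class, take 5.8 kcal/mol off its reaction energy at M06-2X/def2-TZVP to estimate the one at ωB97M-V/def2-TZVP, with a margin of 0.7 kcal/mol, as far as that span reaches from the median; such a margin covers the move from one level to the other and says nothing of the error left at the second. This step by the rule: -45.5 kcal/mol less 5.8 kcal/mol comes to -51.3 kcal/mol; the value computed at ωB97M-V/def2-TZVP is -51.1 kcal/mol, 0.2 kcal/mol away, inside the margin.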